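In this step, which of the two new carbon-carbon bonds has come further at the transition state?

The reaction as drawn is `O=[C:4]=[C:3](Cl)Cl.CC(=O)[C:6]#[CH:7]>>CC(=O)[C:6]1=[CH:7][C:3](Cl)(Cl)[C:4]1=O`.

As drawn, from left to right, this step is a [2+2] cycloaddition of a ketene with an alkyne to a cyclobutenone.

Partner A is `O=[C:4]=[C:3](Cl)Cl`, which bears C3 and C4, and partner B is `[CH:7]#[C:6]C(C)=O`, which bears C6 and C7.

Begin with the structures. In partner A, C4 carries the oxygen and is doubly bonded to C3, and C3 carries two chlorine atoms. In partner B, C6 and C7 are joined by a triple bond; C6 bears the acetyl group and C7 bears a hydrogen. Two bonds form, C3-C7 and C4-C6. C3-C4 drops to a single bond, and C6-C7 ends as a double bond. The product holds a four-membered ring. In that ring the acetyl group stays on C6, the two chlorine atoms stay on C3, and C4 keeps its oxygen.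

This leaves four questions open. Do the two new bonds advance at one pace, or does one of them run ahead? Where between reactants and product does the saddle point lie? Which partner gives electrons? How high is the climb, and where does the step end?

Take the bonds to begin with. Bond orders are Wiberg bond orders in the IAO basis and charges are IAO charges, at B3LYP-D3(BJ)/def2-SVP. The saddle point shows lengths of 2.81 Å for C3-C7 and 1.77 Å for C4-C6 at the transition state. C4-C6 is further along than C3-C7 at the transition state. The new bonds there have C4-C6 with a bond order of 0.50 at the transition state and C3-C7 with a bond order of 0.14. How far has each come? C4-C6 has covered 50% of the way to its product bond order, and C3-C7 has covered 14% of the way to its product bond order. The two existing bonds stand at C3-C4 with a bond order of 1.41 and C6-C7 with a bond order of 2.32.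

Now the position along the path. The two forming bonds have made 32% of their change in bond order on average, and this is an early transition state. The calculation also assigns this saddle point a synchronicity of 0.43 at the transition state.

Next, the electrons. Looking at the separate molecules, the gap from the HOMO of partner A to the LUMO of partner B at B3LYP-D3(BJ)/def2-SVP, 4.7 eV, and the gap from the HOMO of partner B to the LUMO of partner A at B3LYP-D3(BJ)/def2-SVP, 4.8 eV, are about the same. The saddle point itself gives the direction: partner B has given up 0.22 e of charge at the transition state. On the carbon that makes the new bond C4-C6, partner A has a charge of 0.41 e on C4 at the reactant end of the path and a charge of 0.31 e on C4 at the transition state.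

That leaves the energy. Here the level is ωB97M-V/def2-TZVP//B3LYP-D3(BJ)/def2-SVP in the gas phase, energies are told in free energy (low modes after Grimme, 1 atm) and a barrier is measured from the complex of the two partners, save where something else is named. The calculation gives a barrier of 25.6 kcal/mol above the complex of the two partners, in free energy (low modes after Grimme, 1 atm) at ωB97M-V/def2-TZVP//B3LYP-D3(BJ)/def2-SVP in the gas phase. The step ends with a reaction energy of -46.9 kcal/mol between the minima at the two ends of the path, in free energy (low modes after Grimme, 1 atm) at ωB97M-V/def2-TZVP//B3LYP-D3(BJ)/def2-SVP in the gas phase.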